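All four paths start from the same two molecules, the chlorofuran `Cl[c:6]1o[cH:7][cH:2][cH:5]1` and the nitrile-bearing alkene `C/[CH:9]=[CH:8]/C#N`. In the furan, C6 carries the chlorine and C7 carries a hydrogen; both are joined to the ring oxygen, and C5 and C2 lie between them. In the alkene, C9 carries the methyl group and C8 the cyano group. In every path two new carbon-carbon bonds join the ends of the furan's carbon chain, C6 and C7, to the two alkene carbons. The reacting atoms form a ring of six atoms at the transition state. C5-C2 rises to a double bond while C8-C9, C5-C6 and C2-C7 drop to single bonds, and the product is an oxygen-bridged bicycle that keeps chlorine on the bridgehead C6.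

The fork lies in two choices. In the meta paths C6-C9 and C7-C8 are the new bonds, which places the methyl-bearing carbon next to the chlorinated bridgehead; one such reaction is `Cl[c:6]1o[cH:7][cH:2][cH:5]1.C/[CH:9]=[CH:8]/C#N>>C[C@@H:9]1[C@@:6]2(Cl)O[C@H:7]([CH:2]=[CH:5]2)[C@H:8]1C#N`. In the ortho paths C6-C8 and C7-C9 are the new bonds, which places the cyano-bearing carbon there; one of these is `Cl[c:6]1o[cH:7][cH:2][cH:5]1.C/[CH:9]=[CH:8]/C#N>>C[C@@H:9]1[C@@H:7]2O[C@@:6](Cl)([CH:5]=[CH:2]2)[C@H:8]1C#N`. Each pairing comes in an endo and an exo form, giving exo meta, endo ortho, endo meta and exo ortho. Three questions are open. How far has each new bond come at each saddle point? How evenly do the two bonds of a pair share the change? How high does each transition state lie above the common starting point?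

On the wording used for the bonds, by bond order is meant the Wiberg bond order in the IAO basis, at B3LYP-D3(BJ)/def2-SVP. On the exo meta path, C6-C9 has covered 52% of the way to its product bond order at the transition state of the exo meta path, and C7-C8 has covered 38% of the way to its product bond order. Turning to the endo ortho path, C6-C8 has covered 36% of the way to its product bond order at the transition state of the endo ortho path, and C7-C9 has covered 54% of the way to its product bond order. For the endo meta path the computed structure shows that C6-C9 has covered 49% of the way to its product bond order at the transition state of the endo meta path, while C7-C8 has covered 41% of the way to its product bond order. On the exo ortho path, C6-C8 has covered 31% of the way to its product bond order at the transition state of the exo ortho path, and C7-C9 has covered 56% of the way to its product bond order; here C7-C9 is further along than C6-C8 at the transition state of the exo ortho path. As to where the saddle points sit along the way from reactants to product, the transition state is central in all four paths.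

The barriers need a convention: what follows is electronic energy at ωB97M-V/def2-TZVP on geometries from B3LYP-D3(BJ)/def2-SVP in the gas phase wherever nothing else is named, with each barrier counted from the separated molecules. The exo meta path has a 20.8 kcal/mol barrier in electronic energy above the separated molecules at ωB97M-V/def2-TZVP//B3LYP-D3(BJ)/def2-SVP in the gas phase on the exo meta path. The endo ortho path shows a 20.6 kcal/mol barrier in electronic energy above the separated molecules at ωB97M-V/def2-TZVP//B3LYP-D3(BJ)/def2-SVP in the gas phase on the endo ortho path. The endo meta path comes to a 21.4 kcal/mol barrier in electronic energy above the separated molecules at ωB97M-V/def2-TZVP//B3LYP-D3(BJ)/def2-SVP in the gas phase on the endo meta path. The exo ortho path has a 22.2 kcal/mol barrier in electronic energy above the separated molecules at ωB97M-V/def2-TZVP//B3LYP-D3(BJ)/def2-SVP in the gas phase on the exo ortho path. Over the four members the calculation finds a range of 1.6 kcal/mol between the lowest and the highest value of the barrier in electronic energy above the separated molecules at ωB97M-V/def2-TZVP//B3LYP-D3(BJ)/def2-SVP in the gas phase in the series.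

For the verdict on the two closest members, the barrier in electronic energy above the separated molecules at ωB97M-V/def2-TZVP//B3LYP-D3(BJ)/def2-SVP in the gas phase of the exo meta path and that of the endo ortho path lie 0.2 kcal/mol apart, which counts as about the same. Accordingly, the endo ortho path and the exo meta path lie too close to name a winner. Between the two ortho members, from the endo ortho path to the exo ortho path the barrier in electronic energy above the separated molecules at ωB97M-V/def2-TZVP//B3LYP-D3(BJ)/def2-SVP in the gas phase goes up by 1.6 kcal/mol, from 20.6 kcal/mol to 22.2 kcal/mol.

What sets the transition states apart beyond the barriers? On the evenness of the two forming bonds, the members stand in rising order of the synchronicity at the transition state: the exo ortho path, 0.72; the endo ortho path, 0.80, and the exo meta path, 0.85, about the same; the endo meta path, 0.91. The products can be set side by side as well, in rising order of the reaction energy in electronic energy between the separate, relaxed molecules of the two sides at ωB97M-V/def2-TZVP//B3LYP-D3(BJ)/def2-SVP in the gas phase: the endo meta path, -15.7 kcal/mol, and the endo ortho path, -15.3 kcal/mol, and the exo meta path, -15.1 kcal/mol, about the same; the exo ortho path, -13.3 kcal/mol.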